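A: The forecaster saw the structures and the bonds that change, and it saw no number of the calculation. The reaction as drawn is `C1[C@@H](OCC1)Cn1c2[n:8]ccc(c2c([nH]c1=O)=O)-c1ccco1.[CH3:4][Br:1]>>c1c[n+:8]([CH3:4])c2c(c1-c1occc1)c([nH]c(=O)n2C[C@H]1CCCO1)=O.[Br-:1]`. What happens here is an SN2 attack on an alkyl halide by a pyridine-type nitrogen.

B: What can anyone read off that drawing?

A: N8 is a ring nitrogen bearing no hydrogen, and C4 is the methyl carbon of the bromomethane. N8-C4 forms and C4-Br1 breaks. Two neutral reactants give a cation, with its formal positive charge on N8, and a bromide anion.

B: And what did the forecaster reason from those structures?

A: The forecaster reasoned that only the mutual attraction of the two growing charges would stabilise them. It concluded that the transition state should be late. Bromide was thought to be a good leaving group.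

B: What about the nucleophile?

A: The forecaster judged N8 to be mixed in character. It thought that amino-type donation would raise the basicity, while it thought that the two carbonyl groups would withdraw density. It expected the polarisable bicyclic system and the furan ring to help carry the positive charge. The forecaster concluded that the barrier should lie a little above that of plain pyridine with the same electrophile.

B: And the two changing bonds?

A: The forecaster pictured C4-Br1 stretched well beyond its normal length. It expected N8-C4 to stay longer than its final length.

B: Now the calculation. How high is the step?

A: The source of energies and structures is OrbMol v2, which is a neural network potential. Energies are gas-phase electronic energy, counted from the two partners' complex, except where stated. For this step the calculation gives a 41.1 kcal/mol barrier. The blind forecast of 27.0 kcal/mol for the barrier was 14.1 kcal/mol too low. The path was traced from one starting conformer.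

B: What does the transition state look like?

A: GFN2-xTB yielded the Wiberg bond orders and the charges. The saddle point has a bond order of 0.45 for N8-C4 at the saddle and a bond order of 0.48 for C4-Br1. Its geometry shows an angle N8-C4-Br1 of 180° at the saddle.

B: Take the lengths one at a time, with N8-C4 as the opener.

A: The calculation sets an N8-C4 distance of 1.47 Å at the path's end beside N8-C4 of length 1.87 Å at the saddle point. The guess of 2.02 Å for N8-C4 ended up 0.15 Å too long.

B: And C4-Br1?

A: The optimised structures have C4-Br1 of length 1.94 Å in the path's first minimum and a C4-Br1 distance of 2.53 Å at the saddle point. The forecast of 2.50 Å for C4-Br1 was 0.03 Å too short. The potential was fitted to ωB97M-V with def2-TZVPD.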